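Question: for the ring closure of `C=CCC(C)(N)C(N)=O` to `C=C1CC(C)(N)C1(N)O`, what does a reading of the structures alone lead one to say about the barrier, the changing bonds and the look of the transition state, and what does the calculation give?

The forecaster thought of a single event in which a hydrogen shifts to the carbonyl oxygen while a ring is closed. The forecaster reasoned that a carbon-hydrogen bond on an alkene carbon would be reluctant to break. It reasoned that the hydrogen would have to be handed over within a short, bent arrangement of four atoms. The forecaster argued that closing a four-membered ring would compress the angles at the ring carbons. In the forecaster's view the amide nitrogen would make the carbonyl carbon a poorer target for attack. The forecaster concluded that the barrier should be very high. The forecaster judged that the product would give up the amide's stabilisation and should lie well above the reactant. The forecaster inferred that the transition state should therefore be late, with the carbon-hydrogen bond expected to be stretched considerably and the carbon-carbon bond expected to be far along.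

Now the structures as drawn, in the labelled form `C=[CH:2]CC(C)(N)[C:8](N)=[O:7]>>C=[C:2]1CC(C)(N)[C:8]1(N)[OH:7]`. In the reactant C2 is the inner alkene carbon and carries H2, and C8 is the amide carbon with O7 double-bonded to it. Between reactant and product C8-C2 forms, O7-H2 forms and C2-H2 breaks. The bond C8-O7 drops to a single bond. The reacting atoms C2, H2, O7 and C8 make up a ring of four atoms at the transition state.

The geometry comes next. The calculation gives lengths of 2.41 Å for C8-C2 and 1.02 Å for O7-H2 and 1.89 Å for C2-H2 at the transition state. For what follows, by bond order is meant the Wiberg bond order in the IAO basis, by charge the IAO charge, at B3LYP-D3(BJ)/def2-SVP on the data set's geometries. The calculation gives a bond order of 0.21 for C8-C2 at the transition state and a bond order of 0.17 for C2-H2. For the carbonyl group it gives a bond order of 1.17 for C8-O7. On the new bond to hydrogen and the new ring bond: the bond order of O7-H2 at the transition state, 0.64, is larger than that of C8-C2, 0.21. On how much of each change is in place: C8-C2 stands at 22% of its change in bond order at the transition state, and C2-H2 stands at 82% of its change in bond order. For the bond to oxygen, O7-H2 stands at 74% of its change in bond order. As an overall figure, on average the three forming and breaking bonds stand at 59% of their change in bond order. The charges found by the calculation are -0.37 e on C2 and 0.43 e on C8.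

The energies remain. As a convention, energies are given in electronic energy at B3LYP-D3/TZVP in the gas phase, unless something else is named, and a barrier is counted from the reactant as the data set optimised it on its own. The RGD1 data set gives the energies, at B3LYP-D3/TZVP; ours, on the set's geometries, are the bond orders and charges, at B3LYP-D3(BJ)/def2-SVP; the set assigned the saddle point to this reaction with a trained classifier, and it reports no path followed from it at a DFT level. The calculation gives an 80.1 kcal/mol barrier in electronic energy at B3LYP-D3/TZVP in the gas phase (above the reactant as the data set optimised it on its own). For the two sides it gives a reaction energy of 37.6 kcal/mol in electronic energy at B3LYP-D3/TZVP in the gas phase (between the molecules of the two sides, each as the data set optimised it on its own). For the back reaction it gives a 42.5 kcal/mol reverse barrier in electronic energy at B3LYP-D3/TZVP in the gas phase (above the product as the data set optimised it on its own).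

The verdicts follow item by item. On the barrier: the blind forecast of 72.0 kcal/mol for the barrier in electronic energy at B3LYP-D3/TZVP in the gas phase (above the reactant as the data set optimised it on its own) came out 8.1 kcal/mol too low. On the new ring bond: the blind forecast of 2.00 Å for C8-C2 at the transition state came out 0.41 Å too short. On the breaking bond to hydrogen: the forecast of 1.45 Å for C2-H2 came out 0.44 Å too short. On the position of the transition state: the blind forecast that the transition state would be late does not hold: the transition state is central.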